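A: The forecaster thought at once of a four-centre exchange of oxygens between two carbons. The starting molecule is `C=[C:7]([OH:6])[O:8][C:9](=O)O`. C7 carries the hydroxyl oxygen O6 and the bridging oxygen O8, and O8 links C7 to C9.

B: And the products?

A: `O=[C:9](O)[OH:6]` and `C=[C:7]=[O:8]`. Read off the drawings, C9-O6 forms, C9-O8 breaks and C7-O6 breaks. O8 stays on C7, where C7-O8 rises to a double bond. The hydroxyl hydrogen stays on O6 throughout.

B: So C7, O6, C9 and O8 close a ring of four atoms at the saddle point. What did the forecaster make of that ring?

A: The forecaster reasoned that a four-membered cyclic arrangement would be orbitally awkward. It reasoned that the migrating oxygen would have to bridge both carbons at once through two long partial bonds. The forecaster argued that the other oxygens on C9 should make that carbon electrophilic, and, mistakenly, that they should steady the negative character building on O8 as it leaves; O8 is breaking away from C9, so any such charge is steadied mainly on the C7 side, as in an enolate.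

B: Anything that would ease the climb further?

A: The forecaster reasoned that the hydrogen on O6 would not be transferred, so it expected no extra relief from a hydrogen shift. It reasoned that the products would be about as stable as the reactant, so the barrier was expected to stay high.

B: And the geometry?

A: The forecaster expected C7-O6 to be stretched beyond a normal single bond yet still holding. C9-O6 should, to the forecaster, be somewhat longer than that. The forecaster judged that bond making and bond breaking would be roughly balanced, so it expected a central transition state.

B: Then to the calculation. What do the distances look like in the four-membered ring?

A: The calculation gives a C7-O6 distance of 1.34 Å at the reactant end of the path and a C9-O8 distance of 1.35 Å. The optimised saddle point has 1.62 Å for C9-O6 and 1.89 Å for C9-O8 and 1.56 Å for C7-O6 at the transition state. For reference, the calculation gives a C9-O6 distance of 1.34 Å at the product end of the path.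

B: Lengths alone say only so much. What about bond orders?

A: A word on definitions: charges are IAO charges and bond orders are Wiberg bond orders in the IAO basis, at B3LYP-D3(BJ)/def2-SVP. The calculation then gives a bond order of 0.58 for C9-O6 at the transition state, a bond order of 0.32 for C9-O8 and a bond order of 0.68 for C7-O6. The bond that stays, on the ketene side, has a bond order of 1.38 for C7-O8.

B: How far along is each of the three?

A: In the calculation C9-O6 has covered 54% of the way to its product bond order. Likewise C9-O8 has covered 68% of the way to its product bond order, and C7-O6 has covered 37% of the way to its product bond order. As an overall figure, on average the three forming and breaking bonds stand at 53% of their change in bond order. The calculation also gives a synchronicity of 0.85 at the transition state, and the path has a single stage.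

B: Does charge collect on O8, which the forecaster spoke of?

A: The calculation gives a charge of -0.32 e on O8 at the reactant end of the path and then a charge of -0.46 e on O8 at the transition state. On the carbonate carbon it gives a charge of 0.67 e on C9 at the reactant end of the path and a charge of 0.68 e on C9 at the transition state.

B: Now the energies. What is the convention?

A: For everything that comes now, the level is ωB97M-V/def2-TZVP//B3LYP-D3(BJ)/def2-SVP in the gas phase and the energies are given in electronic energy, unless something else is named; a barrier is counted from the minimum at the reactant end of the path. According to the calculation, the same saddle point gives a barrier in electronic energy above the minimum at the reactant end of the path in the gas phase of 52.4 kcal/mol at B3LYP-D3(BJ)/def2-SVP, 55.9 kcal/mol at M06-2X/def2-TZVP and 52.7 kcal/mol at ωB97M-V/def2-TZVP. Across the whole step the calculation gives a reaction energy of 1.7 kcal/mol in electronic energy between the minima at the two ends of the path at ωB97M-V/def2-TZVP//B3LYP-D3(BJ)/def2-SVP in the gas phase.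

B: Then the verdicts, item by item. The barrier?

A: On the height, the blind forecast of 40.0 kcal/mol for the barrier in electronic energy above the minimum at the reactant end of the path at ωB97M-V/def2-TZVP//B3LYP-D3(BJ)/def2-SVP in the gas phase came out 12.7 kcal/mol too low.

B: The place of the saddle point on the path?

A: On that point, the blind forecast that the transition state would be central holds: the transition state is central.

B: The new bond to C9?

A: For that distance, the blind forecast of 1.95 Å for C9-O6 at the transition state came out 0.33 Å too long.

B: And the bond from C7 to the migrating oxygen?

A: There, the forecast of 1.85 Å for C7-O6 came out 0.29 Å too long.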